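Let us begin with what sits where on the board. Here is the propyl member, `CCC[c:8]1[n:5][s:9][c:4](=O)[o:2]1`, and here is the 4-chlorophenyl member, `O=[c:4]1[o:2][c:8](-c2ccc(Cl)cc2)[n:5][s:9]1`. Both molecules are five-membered rings. The one thing that differs is the group on C8, and C8 is itself a reacting atom, bonded to both O2 and N5. We write the propyl reaction in full as `CCC[c:8]1[n:5][s:9][c:4](=O)[o:2]1>>CCC[C:8]#[N+:5][S-:9].O=[C:4]=[O:2]`. Two bonds break, C8-O2 and S9-C4, and carbon dioxide leaves with C4 and O2.

What should the change on C8 do? From the structures, one would expect C8 to be on its way to the carbon end of a linear dipole. The forecaster reasoned that an aryl ring would spread that charge over its pi system. The forecaster judged this gain to outweigh the conjugation that it pictured in the closed ring. A propyl chain should offer only weak donation to C8. The propyl member would then have to bear nearly the full cost of the bond-breaking. The forecaster concluded that the 4-chlorophenyl member would have the lower barrier. The shared framework of the two ring openings should limit the gap between them.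

Barriers are counted from the reactant at its lowest located minimum; unless something else is named they are given in electronic energy, in the gas phase, at ωB97M-V/def2-TZVP//B3LYP-D3(BJ)/def2-SVP. The blind forecast that the 4-chlorophenyl member would have the lower barrier does not hold: the barrier in electronic energy above the reactant at its lowest located minimum at ωB97M-V/def2-TZVP//B3LYP-D3(BJ)/def2-SVP in the gas phase for the 4-chlorophenyl member, 42.0 kcal/mol, is higher than that for the propyl member, 38.7 kcal/mol. As to the size of the gap, the blind forecast of 1.5 kcal/mol for the gap by which the 4-chlorophenyl member would lie below the other, both barriers taken in electronic energy above the reactant at its lowest located minimum at ωB97M-V/def2-TZVP//B3LYP-D3(BJ)/def2-SVP in the gas phase, came out 4.8 kcal/mol too large. Set side by side, the barrier in electronic energy above the reactant at its lowest located minimum at ωB97M-V/def2-TZVP//B3LYP-D3(BJ)/def2-SVP in the gas phase of the propyl member lies 3.3 kcal/mol below that of the 4-chlorophenyl member.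

Now we turn to the two transition states. The bond orders are of Wiberg's kind, in the IAO basis, at B3LYP-D3(BJ)/def2-SVP. The varied group stands on C8. The bond to ask about next is C8-O2, and then S9-C4, which does not touch C8. How long is each bond at the saddle point, and how far has each one come? The two members are about the same in the C8-O2 distance, the S9-C4 distance, the share of its change in bond order that C8-O2 has made and the share of its change in bond order that S9-C4 has made, all at the transition state. Now we take each member on its own. For the aryl case, at the transition state of the 4-chlorophenyl member, C8-O2 is further along than S9-C4. Turning to the alkyl case, at the transition state of the propyl member, S9-C4 is less advanced than C8-O2. Where along the path do these saddle points stand? The transition state is late in both members.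

We move to the far end of the step, with the products apart. There, the reaction energy in electronic energy between the separate, relaxed molecules of the two sides at ωB97M-V/def2-TZVP//B3LYP-D3(BJ)/def2-SVP in the gas phase for the 4-chlorophenyl member, 22.3 kcal/mol, and that for the propyl member, 21.4 kcal/mol, are about the same. One more pair of barriers goes on the board: the barrier in electronic energy above the reactant at its lowest located minimum at B3LYP-D3(BJ)/def2-SVP in the gas phase for the 4-chlorophenyl member, 34.2 kcal/mol, is higher than that for the propyl member, 32.3 kcal/mol.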